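One group is all that changes. The oxazol-2-yl member pairs `c1ccc([N-:3][N+:4]#[CH:9])cc1` with `c1coc(C[C:6]#[CH:5])n1`, and the trifluoromethyl member pairs the same molecule with `FC(F)(F)C[C:6]#[CH:5]`. I write out the oxazol-2-yl reaction: `c1ccc([N-:3][N+:4]#[CH:9])cc1.c1coc(C[C:6]#[CH:5])n1>>c1ccc(-[n:3]2[n:4][cH:9][c:6](Cc3ncco3)[cH:5]2)cc1`. I fix the atoms now. C9 is the hydrogen-bearing carbon on N4, and N3 is the nitrogen that carries the phenyl ring. C6 is the inner carbon of the triple bond, and C5 is its terminal carbon. Two bonds form, C9-C6 and N3-C5, so a ring of five atoms closes in the product. The methylene with its group stays on C6 in both products.

Where does the varied group sit? It stands on the methylene carbon, and that carbon stands on C6. The change is one carbon away from C6 and one atom further from C5. So three questions are open. How high is the barrier in each member? What happens to C9-C6, the new bond at the nearer carbon? What happens to N3-C5, at the other end of the triple bond?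

Energies come now, and I set their ground: read every energy as electronic energy at ωB97M-V/def2-TZVP on geometries from B3LYP-D3(BJ)/def2-SVP in the gas phase unless the sentence names something else, and every barrier as measured from the separated molecules. In the calculation, from the trifluoromethyl member to the oxazol-2-yl member the barrier in electronic energy above the separated molecules at ωB97M-V/def2-TZVP//B3LYP-D3(BJ)/def2-SVP in the gas phase goes down by 1.5 kcal/mol, from 8.8 kcal/mol to 7.3 kcal/mol.

I turn to the two transition states. For bonds and charges I need one convention: bond orders are Wiberg bond orders in the IAO basis and charges are IAO charges, at B3LYP-D3(BJ)/def2-SVP. Where on the path do they stand? The transition state is early in both members.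

I take C9-C6 now, at the carbon beside the methylene. C9-C6 at the transition state of the oxazol-2-yl member, 2.27 Å, is shorter than that bond at the transition state of the trifluoromethyl member, 2.31 Å. Then I move to the terminal carbon and its partner nitrogen. N3-C5 at the transition state of the oxazol-2-yl member, 2.47 Å, is longer than that bond at the transition state of the trifluoromethyl member, 2.43 Å.

How evenly do the two bonds change within each member? C9-C6 and N3-C5 are about equally far along at the transition state of the trifluoromethyl member. For the other one, at the transition state of the oxazol-2-yl member, C9-C6 and N3-C5 are about equally far along.

Now charge, on the two end atoms of the shared molecule. The calculation places -0.14 e on C9 at the transition state of the trifluoromethyl member and -0.18 e on N3. The same two atoms carry -0.12 e on C9 at the transition state of the oxazol-2-yl member and -0.20 e on N3. Over on the triple bond, the two members are about the same in the charge on C6 and the charge on C5, all at the transition state.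

Where does the step end? The reaction energy in electronic energy between the separate, relaxed molecules of the two sides at ωB97M-V/def2-TZVP//B3LYP-D3(BJ)/def2-SVP in the gas phase for the trifluoromethyl member, -111.4 kcal/mol, and that for the oxazol-2-yl member, -110.6 kcal/mol, are about the same.

I close on the pair of barriers once more: the barrier in electronic energy above the separated molecules at B3LYP-D3(BJ)/def2-SVP in the gas phase for the oxazol-2-yl member, 3.2 kcal/mol, is lower than that for the trifluoromethyl member, 5.5 kcal/mol.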